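What sits at the reacting atoms here? Read it off the drawing: `C[S@:4](=O)c1ccco1.C[C:3](=[O:8])[O:5][OH:7]>>C[S@:4](=O)(c1ccco1)=[O:7].C[C:3]([OH:8])=[O:5]`.

As drawn, from left to right, this step is an oxidation of a sulfoxide to a sulfone by a peracid. The barrier is computed for the neutral sulfoxide and the neutral peracid in the gas phase, so it gives no rate, and this step alone does not show how a sulfoxide compares with its sulfide.

Take the sulfoxide first. Its sulfur, S4, carries a methyl group, one oxygen and a furan ring, joined through the ring carbon next to the ring oxygen. Now the peracid. C3 carries a methyl group, a double bond to O8 and a single bond to O5; O5 is joined to O7, and O7 ends the chain with H7. What has to change? Two bonds form and two break. O7-O5 breaks and O7-H7 breaks. S4-O7 forms and H7-O8 forms. Which atom passes from one molecule to the other? O7, the outer oxygen of the peroxide chain. On the acid's side, C3-O8 drops to a single bond and O5-C3 rises to a double bond. And what is new on the right? S4 bears a second oxygen, O7, while the acid has the former H7 on O8 and O5 as its carbonyl oxygen.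

The geometries come from B3LYP-D3(BJ)/def2-SVP; the barriers, electronic energies in the gas phase, count from the separated molecules. Between M06-2X/def2-TZVP and ωB97M-V/def2-TZVP this step's barrier moves by -3.5 kcal/mol: from 23.5 kcal/mol to 20.0 kcal/mol. Over 44 steps of the class, computed alike, that change has a median of -3.4 kcal/mol; its middle eight tenths run from -3.8 kcal/mol to -3.1 kcal/mol: this step lies inside that span. An estimate for a next step of the class computed alike: its barrier at M06-2X/def2-TZVP and the class's median on top, 0.4 kcal/mol either way, for the barrier at ωB97M-V/def2-TZVP; eight of ten or more of the counted steps bear that out. Taken as it is, this step's barrier at M06-2X/def2-TZVP misses the one at ωB97M-V/def2-TZVP by 3.5 kcal/mol; the class's median added gives a sum of 20.1 kcal/mol, 0.1 kcal/mol away: within the allowance. This step is not among the 44 steps counted.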